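The azide `N#CC[N:6]=[N+:4]=[N-:1]` carries a cyanomethyl group on N6 and ends in the terminal nitrogen N1. It meets one of two alkenes, `C/[CH:3]=[CH:8]/C` in the methyl member and `C/[CH:8]=[CH:3]/C#N` in the cyano member. The alkene carbons are C3 and C8, and C8 bears a methyl group in both. The one change is the group on C3: methyl in one member, cyano in the other. That group sits directly on an atom that gains a bond. N6-C3 forms at this carbon, and N1-C8 forms at the other. The reacting atoms form a ring of five atoms at the transition state.

What should the change do to the barrier? The forecaster pictured the occupied orbital of the azide combining with the empty orbital of the alkene. The forecaster reasoned that the cyano group should lower that empty orbital and polarize the alkene. It reasoned that methyl groups should raise the orbital and add no such polarization. The forecaster expected the cyano member to have the lower barrier, and it guessed a definite gap between the two.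

Energies are given in electronic energy at ωB97M-V/def2-TZVP//B3LYP-D3(BJ)/def2-SVP in the gas phase, unless something else is named, and a barrier is counted from the separated molecules. The blind forecast that the cyano member would have the lower barrier does not hold: the barrier in electronic energy above the separated molecules at ωB97M-V/def2-TZVP//B3LYP-D3(BJ)/def2-SVP in the gas phase for the methyl member, 19.0 kcal/mol, is lower than that for the cyano member, 20.3 kcal/mol. On the size of the gap, the blind forecast of 5.5 kcal/mol for the gap by which the cyano member would lie below the other, both barriers taken in electronic energy above the separated molecules at ωB97M-V/def2-TZVP//B3LYP-D3(BJ)/def2-SVP in the gas phase, came out 6.8 kcal/mol too large. Seen from one member to the other, the barrier in electronic energy above the separated molecules at ωB97M-V/def2-TZVP//B3LYP-D3(BJ)/def2-SVP in the gas phase of the cyano member lies 1.3 kcal/mol above that of the methyl member. For the method that supplied the geometries, the barrier in electronic energy above the separated molecules at B3LYP-D3(BJ)/def2-SVP in the gas phase for the methyl member, 12.5 kcal/mol, is lower than that for the cyano member, 14.1 kcal/mol.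

Now the transition states. Charges are IAO charges and bond orders are Wiberg bond orders in the IAO basis, at B3LYP-D3(BJ)/def2-SVP. How far has each forming bond come? The bond at the changed carbon is N6-C3, and the question opens there. The two members are about the same in the share of its change in bond order that N6-C3 has made and the charge on N1, all at the transition state. The other forming bond is N1-C8, at the carbon that keeps its methyl group in both members. For this bond, the share of its change in bond order that N1-C8 has made at the transition state of the methyl member, 37%, is smaller than that at the transition state of the cyano member, 43%. The transition state is early in both members.

Where does each member end? Both steps end at a ring that holds N6, N4, N1, C8 and C3. The reaction energy in electronic energy between the separate, relaxed molecules of the two sides at ωB97M-V/def2-TZVP//B3LYP-D3(BJ)/def2-SVP in the gas phase for the methyl member, -35.9 kcal/mol, is lower than that for the cyano member, -28.5 kcal/mol.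

What charge sits on the reacting atoms? At N6, the azide nitrogen bound to the cyanomethyl group, the charge on N6 at the transition state of the methyl member, -0.24 e, is more negative than that at the transition state of the cyano member, -0.19 e. At C3, the carbon that bears the varied group, the charge on C3 at the transition state of the methyl member, -0.07 e, is more positive than that at the transition state of the cyano member, -0.16 e. At C8, the charge on C8 at the transition state of the cyano member, -0.09 e, is more positive than that at the transition state of the methyl member, -0.13 e.

Does the charge on C8 at the transition state go along with the barrier here?

In this pair the lower barrier in electronic energy above the separated molecules at ωB97M-V/def2-TZVP//B3LYP-D3(BJ)/def2-SVP in the gas phase goes with the more negative charge on C8 at the transition state.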